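Let us put one question on the board: at the saddle point of this step, how much of each new bond is there?

Here is the step as drawn: `CC(=O)[C:1]#[N+:9][O-:2].C[C:5](C)=[N:7]CC#N>>CC(=O)[C:1]1=[N:9][O:2][C:5](C)(C)[N:7]1CC#N`.

As drawn, from left to right, this step is a 1,3-dipolar cycloaddition of a nitrile oxide to an imine.

Partner A is `CC(=O)[C:1]#[N+:9][O-:2]`, which bears C1, O2 and N9, and partner B is `C[C:5](C)=[N:7]CC#N`, which bears C5 and N7.

Reading the drawing, two bonds form: C1-N7 and O2-C5. They close a ring of five members, running through C1, N9, O2, C5 and N7. C1 carries an acetyl group, C5 carries two methyl groups, and N7 carries a cyanomethyl group. The triple bond C1-N9 of partner A is drawn double in the product, and N7-C5 of partner B drops to a single bond.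

Before we talk about progress along the path, we fix our terms: bond orders are Wiberg bond orders in the IAO basis and charges are IAO charges, at B3LYP-D3(BJ)/def2-SVP. Now the open questions. Do the two new bonds grow at one pace? Which partner gives electrons? What does it cost to bend each partner into shape?

The optimised saddle point has 2.03 Å for C1-N7 and 2.91 Å for O2-C5 at the transition state. The bonds themselves show a bond order of 0.31 for C1-N7 and a bond order of 0.06 for O2-C5. In terms of progress, C1-N7 has made 28% of its change in bond order, while O2-C5 has made 7% of its change in bond order. At the transition state, C1-N7 is further along than O2-C5. Where does that place the structure on the path? The saddle point is early.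

Now the electrons. Partner B has given up 0.19 e of charge at the transition state, and partner A has taken up 0.19 e of charge at the transition state. At the donating end of the new bond, we compare -0.31 e on N7 at the reactant end of the path with -0.21 e on N7 at the transition state.

For the energies, barriers are counted from the complex of the two partners; unless something else is named they are given in electronic energy, in the gas phase, at ωB97M-V/def2-TZVP//B3LYP-D3(BJ)/def2-SVP. Bending the nitrile oxide into shape costs an electronic distortion energy of partner A of 15.2 kcal/mol at B3LYP-D3(BJ)/def2-SVP in the gas phase. The imine asks for an electronic distortion energy of partner B of 0.8 kcal/mol at B3LYP-D3(BJ)/def2-SVP in the gas phase. Against these stands an electronic interaction energy of -15.2 kcal/mol between the two distorted partners at the transition state at B3LYP-D3(BJ)/def2-SVP in the gas phase.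

How high is the climb? The calculation gives a barrier of 13.8 kcal/mol in electronic energy above the complex of the two partners at ωB97M-V/def2-TZVP//B3LYP-D3(BJ)/def2-SVP in the gas phase. And where does the step end? It closes with a reaction energy in electronic energy between the minima at the two ends of the path at ωB97M-V/def2-TZVP//B3LYP-D3(BJ)/def2-SVP in the gas phase that comes to -42.3 kcal/mol.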